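Look at the two reactants with me: `C=C` and `[H]/N=C(/C)N`. On seeing them, the forecaster thought of a double hydrogen transfer through a ring of six reacting atoms. You can read the bookkeeping off the drawn reaction, `[CH2:3]=[CH2:2].[H]/N=[C:5](/C)[NH2:6]>>[CH:3]#[CH:2].[H]/N=[CH:5]\C.[NH3:6]`. C2-H2 breaks and C3-H3 breaks on the two-carbon partner. C5-N6 breaks on the other partner. C5-H2 forms and N6-H3 forms. The products are `C#C`, `[H]/N=C\C` and `N`.

How high did the forecaster expect the climb to be? The forecaster reasoned that stripping two hydrogens from the alkene would cost a great deal. It reasoned that the new bonds at C5 and N6 would repay only a part of that cost. The forecaster held that moving two hydrogens through one ring while the carbon-nitrogen bond gives up should carry a penalty of its own. It thought that the hydrogens would move as nearly neutral atoms, so that the methyl group and the imino nitrogen should steady little.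

Where did it expect the saddle point to sit? The forecaster argued that the products should stand high above the reactants, so the transition state should look like them. It expected C3-H3 to be stretched past the middle of its breaking, and it expected N6-H3 to be close to made.

Now to the calculation. What do the distances look like in the ring? The saddle point shows 1.37 Å for C5-H2 and 1.07 Å for N6-H3 and 1.29 Å for C2-H2 and 1.84 Å for C3-H3 and 1.86 Å for C5-N6 at the transition state. For the two bonds from carbon to hydrogen that break, C2-H2 at the transition state, 1.29 Å, is shorter than C3-H3, 1.84 Å.

You need a convention before reading bond orders: the bond orders are of Wiberg's kind, in the IAO basis and the charges are IAO charges, at B3LYP-D3(BJ)/def2-SVP on the data set's geometries. On the hydrogen that goes to nitrogen: C3-H3 has made 83% of its change in bond order at the transition state, and N6-H3 has made 78% of its change in bond order. On the hydrogen that goes to C5: C2-H2 has made 46% of its change in bond order, and C5-H2 has made 45% of its change in bond order. The bond between C5 and N6 has its own figure: C5-N6 has made 57% of its change in bond order. Over the whole ring, on average the several forming and breaking bonds stand at 62% of their change in bond order. The calculation also gives a C2-C3 bond order of 2.32.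

How is the charge spread around H3? The calculation gives H3 with a charge of 0.26 e, with C3 with a charge of -0.41 e and N6 with a charge of -0.50 e on either side of it. For the other hydrogen it gives H2 with a charge of 0.09 e, next to C5 with a charge of 0.22 e. On these charges, H3 is more positive than the nearly neutral atom that the forecaster expected.

Now the energies, and a word on conventions before them: the level is B3LYP-D3/TZVP in the gas phase and the energies are given in electronic energy, unless something else is named; a barrier is counted from the separate reactants, each as the data set optimised it on its own. The energies are the RGD1 data set's own, at B3LYP-D3/TZVP; the set assigned the saddle point to this reaction with a trained classifier and reports no path followed from it at a DFT level; bond orders and charges are ours, at B3LYP-D3(BJ)/def2-SVP on the data set's geometries. The calculation gives a barrier of 101.8 kcal/mol in electronic energy at B3LYP-D3/TZVP in the gas phase (above the separate reactants, each as the data set optimised it on its own). Between the two sides it gives a reaction energy of 45.8 kcal/mol in electronic energy at B3LYP-D3/TZVP in the gas phase (between the molecules of the two sides, each as the data set optimised it on its own). For the back reaction it gives a reverse barrier of 56.0 kcal/mol in electronic energy at B3LYP-D3/TZVP in the gas phase (above the separate products, each as the data set optimised it on its own).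

That leaves the verdicts, one guess at a time. On the height of the climb: the blind forecast of 86.0 kcal/mol for the barrier in electronic energy at B3LYP-D3/TZVP in the gas phase (above the separate reactants, each as the data set optimised it on its own) came out 15.8 kcal/mol too low. On the place of the saddle point between the two sides: the blind forecast that the transition state would be late holds: the transition state is late. On the new bond to nitrogen: the blind forecast of 1.22 Å for N6-H3 at the transition state came out 0.15 Å too long, which counts as a hit. On the breaking bond at C3: the forecast of 1.48 Å for C3-H3 came out 0.36 Å too short.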